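Two bonds have to be made in `CS[CH:4]=[C:2]=O.CS[CH:9]=[C:5]=O>>CS[C@H:4]1[C:2](=O)[C@H:9](SC)[C:5]1=O`: C4-C5 and C2-C9. Neither reactant loses an atom, and the drawn structures mark no bond as broken outright; C4-C2 drops to a single bond, and C9-C5 drops to a single bond. Both reactants are one compound, `CSC=C=O`, a ketene that bears a methylthio group. One molecule brings C4 and C2, and the other brings C9 and C5. C4 carries the sulfur of the methylthio group and one hydrogen, and it is double-bonded to C2; C2 is also double-bonded to oxygen. C9 and C5 repeat that arrangement in the other molecule.

The new bonds pair unlike carbons. C4, a carbon with sulfur on it, is joined to C5, a carbon with oxygen on it; C9, likewise with sulfur, is joined to C2, likewise with oxygen. Read around the ring of the product, the atoms run C4, C2, C9, C5 and back to C4, so sulfur-bearing carbons and carbonyl carbons alternate. The drawn product is a four-membered carbocycle with two ketone groups and two methylthio groups. C2 and C5 keep their double bonds to oxygen, and each ends up bonded to two ring carbons. C4 and C9 keep their methylthio groups and their hydrogens, and each likewise ends up bonded to two ring carbons. The product is drawn with a defined configuration at C4 and at C9. How high is the saddle point between the pair of reactants and that ring?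

No structure was relaxed in a solvent: each number there rests on single points at the gas-phase geometries and is set against the gas phase; energies are electronic, at B3LYP-D3(BJ)/def2-SVP, the barrier counted from the complex of the two partners; 0.5 kcal/mol or less counts as about the same. For the union of these two molecules the calculation finds a barrier of 18.5 kcal/mol in the gas phase. In the conductor-like model acetonitrile lowers the barrier by 4.1 kcal/mol and toluene lowers it by 2.2 kcal/mol. In SMD acetonitrile lowers the barrier by 4.2 kcal/mol and toluene lowers it by 2.1 kcal/mol. Which of the two continuum models is used, the conductor-like one or SMD, moves the barrier by no more than 0.5 kcal/mol for either solvent. The charges are IAO charges. The labelled atoms are C4, C2, C9 and C5, the carbons of the ring as drawn in the product, with methylthio groups on C4 and C9 and oxygen on C2 and C5: C4-C5 and C2-C9 form at them, and C4-C2 and C9-C5 each drop to a single bond. At the transition state the labelled atoms bear 0.21 e less charge, signs aside, than at the reactant end of the path. In every 100 steps computed alike whose labelled atoms bear over 0.10 e less charge, signs aside, at the transition state, acetonitrile in the conductor-like model lowers the barrier in 31, raises it in 33 and leaves it about the same in 36: this step belongs to the 31 with the lower barrier; in SMD acetonitrile lowers this step's barrier.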